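`[CH:1]#[CH:8].c1cncc([S:9][OH:2])c1`

Two bonds have to form, C1-H2 and C8-S9, and one has to break, O2-H2, in the step we have on the board: `[CH:1]#[CH:8].c1cncc([S:9][OH:2])c1>>c1cncc([S@:9]([CH:8]=[CH2:1])=[O:2])c1`. The step drawn here, read from left to right, is a syn addition of a sulfenic acid to an alkyne over five centres, giving the vinyl sulfoxide.

Let us read the drawing slowly. On the left, S9 is bonded to O2 and to the pyridine ring, and O2 carries H2. In the alkyne, C1 and C8 each carry one hydrogen, and C1-C8 is drawn as a triple bond. On the right, the former H2 is bonded to C1, S9 is bonded to C8, and C1-C8 is drawn as a double bond. O2 stays attached to S9 on both sides, with O2-S9 drawn as a single bond on the left and a double bond on the right.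

We have one saddle point between these two sides, and we want to put a number on it. How high is the barrier? From where do we count it? How far does the number move when we change the method on the same structures?

We need a convention for the answer: unless something else is named, an energy here is an electronic energy at ωB97M-V/def2-TZVP on geometries from B3LYP-D3(BJ)/def2-SVP in the gas phase and a barrier is counted from the separated molecules. For our saddle point the calculation gives a barrier that comes to 13.5 kcal/mol above the separated molecules, in electronic energy at ωB97M-V/def2-TZVP//B3LYP-D3(BJ)/def2-SVP in the gas phase.

The two molecules also meet in a complex, and that minimum is a second place to start counting. From there we have a barrier that comes to 19.0 kcal/mol above the complex of the two partners, in electronic energy at ωB97M-V/def2-TZVP//B3LYP-D3(BJ)/def2-SVP in the gas phase. How far apart do the two zeros lie? For the two zeros, counted from the complex of the two partners the barrier in electronic energy at B3LYP-D3(BJ)/def2-SVP in the gas phase is 7.4 kcal/mol higher than counted from the separated molecules. One caution: in a basis of this size each partner borrows the other's basis functions once the two are close, which lowers the complex and the transition state by a few kcal/mol against the separated molecules (basis-set superposition).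

Now we leave the zero alone, keep the structures as they are, and swap the method. Level after level on the same structures (the saddle point and the minima on both sides, from B3LYP-D3(BJ)/def2-SVP), the barrier in electronic energy above the separated molecules in the gas phase reads 8.1 kcal/mol at B3LYP-D3(BJ)/def2-SVP, 13.1 kcal/mol at M06-2X/6-31G(d), 5.4 kcal/mol at PBE0-D3(BJ)/def2-SVP, 5.6 kcal/mol at PBE0-D3(BJ)/def2-TZVP and 13.5 kcal/mol at ωB97M-V/def2-TZVP. Let us take the shifts one at a time. For the first comparison, from B3LYP-D3(BJ)/def2-SVP to M06-2X/6-31G(d)//B3LYP-D3(BJ)/def2-SVP the barrier, counted from the separated molecules, rises by 5.0 kcal/mol; both barriers are in electronic energy in the gas phase. For the second, from B3LYP-D3(BJ)/def2-SVP to PBE0-D3(BJ)/def2-SVP//B3LYP-D3(BJ)/def2-SVP the barrier, counted from the separated molecules, falls by 2.7 kcal/mol; both barriers are in electronic energy in the gas phase. For the third, from B3LYP-D3(BJ)/def2-SVP to PBE0-D3(BJ)/def2-TZVP//B3LYP-D3(BJ)/def2-SVP the barrier, counted from the separated molecules, falls by 2.5 kcal/mol; both barriers are in electronic energy in the gas phase.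

Where does the step lead? It ends in the vinyl sulfoxide `[CH2:1]=[CH:8][S@:9](=[O:2])c1cccnc1`, with the former H2 on C1. The path has a reaction energy of -18.5 kcal/mol between the minima at the two ends of the path, in electronic energy at B3LYP-D3(BJ)/def2-SVP in the gas phase. The step shows a reaction energy of -25.1 kcal/mol between the minima at the two ends of the path, in electronic energy at ωB97M-V/def2-TZVP//B3LYP-D3(BJ)/def2-SVP in the gas phase.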